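`C[c:2]1nc[cH:9][n:3][n:7]1.Br[C:4]#[CH:5]`

On the board we have a methyl group on C2 of the ring, a hydrogen on C9, a bromine on C4 and a hydrogen on C5 of the alkyne: `C[c:2]1nc[cH:9][n:3][n:7]1.Br[C:4]#[CH:5]>>C[c:2]1nc[cH:9][c:4](Br)[cH:5]1.[N:3]#[N:7]`. The ring is six-membered, and C2 and C9 stand across it from each other. C2 is bonded to N7, C9 is bonded to N3, and N3 and N7 are bonded to each other. Reading the two sides of the arrow, we see that C2-C5 and C9-C4 form, while C2-N7 and N3-C9 break. The new ring is again six-membered, with C4 and C5 in the places of N3 and N7. The bromine stays on C4, the methyl group stays on C2, and N3 and N7 leave as dinitrogen.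

We have the saddle point and the minima on both sides optimised at B3LYP-D3(BJ)/def2-SVP. The step drawn here, read from left to right, is a Diels-Alder reaction of a triazine or pyridazine with an alkyne in which dinitrogen leaves in the same kinetic step. From the saddle point the path followed at this level leads down to the aromatic ring and dinitrogen and passes the bicyclic adduct's geometry without stopping at a minimum.

Every other level we write up here is a single point on those geometries. So two questions stand on the board. What does each of the other levels do to the barrier? And how high does the saddle point stand at each level? The setting, unless another is named: electronic energy, B3LYP-D3(BJ)/def2-SVP, the gas phase, with a barrier measured from the separated molecules.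

We take the levels one name after another, and we start with the shifts. Going from B3LYP-D3(BJ)/def2-SVP to B3LYP/6-31G(d)//B3LYP-D3(BJ)/def2-SVP, in electronic energy in the gas phase, raises the barrier, counted from the separated molecules, by 7.0 kcal/mol. Now we turn to the next name on the board: going from B3LYP-D3(BJ)/def2-SVP to M06-2X/def2-TZVP//B3LYP-D3(BJ)/def2-SVP, in electronic energy in the gas phase, raises the barrier, counted from the separated molecules, by 4.2 kcal/mol. Then comes another name: going from B3LYP-D3(BJ)/def2-SVP to PBE0-D3(BJ)/def2-SVP//B3LYP-D3(BJ)/def2-SVP, in electronic energy in the gas phase, lowers the barrier, counted from the separated molecules, by 2.4 kcal/mol. For the remaining name, going from B3LYP-D3(BJ)/def2-SVP to ωB97X-D/def2-TZVP//B3LYP-D3(BJ)/def2-SVP, in electronic energy in the gas phase, raises the barrier, counted from the separated molecules, by 6.9 kcal/mol.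

Now the barriers themselves, in the same order of names. With the saddle point and the minima on both sides kept as optimised at B3LYP-D3(BJ)/def2-SVP, the barrier in electronic energy above the separated molecules in the gas phase comes to 20.6 kcal/mol at B3LYP-D3(BJ)/def2-SVP, 27.6 kcal/mol at B3LYP/6-31G(d), 21.6 kcal/mol at M06-2X/6-31G(d), 24.8 kcal/mol at M06-2X/def2-TZVP, 18.2 kcal/mol at PBE0-D3(BJ)/def2-SVP and 27.5 kcal/mol at ωB97X-D/def2-TZVP.

Next, the reaction energies, and we begin from the level of the geometries. The step comes out with a -104.7 kcal/mol reaction energy in electronic energy between the separate, relaxed molecules of the two sides at B3LYP-D3(BJ)/def2-SVP in the gas phase. Beside it we write a -103.6 kcal/mol reaction energy in electronic energy between the separate, relaxed molecules of the two sides at B3LYP/6-31G(d)//B3LYP-D3(BJ)/def2-SVP in the gas phase. The next line on the board holds a -107.4 kcal/mol reaction energy in electronic energy between the separate, relaxed molecules of the two sides at M06-2X/6-31G(d)//B3LYP-D3(BJ)/def2-SVP in the gas phase. Under that we put a -105.5 kcal/mol reaction energy in electronic energy between the separate, relaxed molecules of the two sides at M06-2X/def2-TZVP//B3LYP-D3(BJ)/def2-SVP in the gas phase. Then we add a -105.8 kcal/mol reaction energy in electronic energy between the separate, relaxed molecules of the two sides at PBE0-D3(BJ)/def2-SVP//B3LYP-D3(BJ)/def2-SVP in the gas phase. The board closes with a -105.8 kcal/mol reaction energy in electronic energy between the separate, relaxed molecules of the two sides at ωB97X-D/def2-TZVP//B3LYP-D3(BJ)/def2-SVP in the gas phase.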